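`CC[C:4](C(=O)OC)=[N+:1]=[N-:2].C1[CH:7]=[CH:9]1`

Let us draw the ring in which the bonds change: at the saddle point the reacting atoms C4, N1, N2, C9 and C7 make a ring of five atoms, with the ester carbonyl group turned s-trans to the reacting C4-N1 double bond. On one side of the board we have the diazo compound `CC[C:4](C(=O)OC)=[N+:1]=[N-:2]`, where C4 carries an ethyl group and a methyl ester group and is joined to N1, which is joined to the terminal N2. On the other side we have the small cyclic alkene `C1[CH:7]=[CH:9]1`, a ring of three carbons with its double bond between C7 and C9. Two bonds form: C4-C7 is a new bond, and N2-C9 is a new bond. As we draw it, C4-N1 drops to a single bond and C7-C9 drops to a single bond. What we get is `CC[C@:4]1(C(=O)OC)[N:1]=[N:2][C@@H:9]2C[C@H:7]12`, where the old carbon ring shares an edge with the new ring that holds both nitrogens.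

Now we want energies, and we fix our convention before any of them goes on the board: the level is B3LYP-D3(BJ)/def2-SVP in the gas phase and the energies are given in electronic energy, unless something else is named; a barrier is counted from the separated molecules.

Here is what stays open for us. The saddle point and the minima on both sides were optimised once, and every other level is a single point on those structures. How high is the barrier for this step at each level? How does the reaction energy come out? And by how much does each level shift the barrier against the level of the geometries?

We take the barriers level by level, and the calculation finds that the barrier in electronic energy above the separated molecules in the gas phase, always with the saddle point and the minima on both sides as optimised at B3LYP-D3(BJ)/def2-SVP, comes to 6.9 kcal/mol at B3LYP-D3(BJ)/def2-SVP, 6.2 kcal/mol at B3LYP-D3(BJ)/6-31G(d), 9.7 kcal/mol at B3LYP-D3(BJ)/def2-TZVP, 9.9 kcal/mol at M06-2X/6-311+G(d,p), 12.0 kcal/mol at M06-2X/def2-TZVP and 10.5 kcal/mol at ωB97M-V/def2-TZVP.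

Next we turn to the other side of the step. With the level of the geometries we obtain a reaction energy in electronic energy between the separate, relaxed molecules of the two sides at B3LYP-D3(BJ)/def2-SVP in the gas phase that comes to -52.0 kcal/mol. Two single points go beside it on the board, namely a reaction energy in electronic energy between the separate, relaxed molecules of the two sides at B3LYP-D3(BJ)/def2-TZVP//B3LYP-D3(BJ)/def2-SVP in the gas phase that comes to -47.7 kcal/mol and a reaction energy in electronic energy between the separate, relaxed molecules of the two sides at ωB97M-V/def2-TZVP//B3LYP-D3(BJ)/def2-SVP in the gas phase that comes to -58.9 kcal/mol.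

Then the shifts of the barrier, in the same order of levels. Going from B3LYP-D3(BJ)/def2-SVP to B3LYP-D3(BJ)/6-31G(d)//B3LYP-D3(BJ)/def2-SVP, in electronic energy in the gas phase, moves the barrier, counted from the separated molecules, by 0.7 kcal/mol, which counts as about the same. Going from B3LYP-D3(BJ)/def2-SVP to B3LYP-D3(BJ)/def2-TZVP//B3LYP-D3(BJ)/def2-SVP, in electronic energy in the gas phase, raises the barrier, counted from the separated molecules, by 2.8 kcal/mol. With the next family of levels, going from B3LYP-D3(BJ)/def2-SVP to M06-2X/6-311+G(d,p)//B3LYP-D3(BJ)/def2-SVP, in electronic energy in the gas phase, raises the barrier, counted from the separated molecules, by 3.0 kcal/mol. Going from B3LYP-D3(BJ)/def2-SVP to M06-2X/def2-TZVP//B3LYP-D3(BJ)/def2-SVP, in electronic energy in the gas phase, raises the barrier, counted from the separated molecules, by 5.1 kcal/mol. And for the remaining level, going from B3LYP-D3(BJ)/def2-SVP to ωB97M-V/def2-TZVP//B3LYP-D3(BJ)/def2-SVP, in electronic energy in the gas phase, raises the barrier, counted from the separated molecules, by 3.5 kcal/mol.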